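Student: If a paper quotes a barrier for this hydrogen shift, how much does the number depend on the level that was used?

Tutor: Let us start from the molecule itself, `C=[CH:2]/[N:8]=[CH:9]\C`. C2 is a vinylic carbon: it is double-bonded to a terminal methylene group, it carries H2, and it is singly bonded to N8. N8 in turn is double-bonded to C9, and C9 bears one hydrogen and a methyl group. N8 has only these two carbon neighbours, and H2 sits on the atom right next to it.

In the product, `C=[C-:2]/[NH+:8]=[CH:9]\C`, H2 has changed its place. The C2-H2 bond breaks and the N8-H2 bond forms, and that is all the drawing asks for. C2 is left with a formal negative charge, N8 takes a formal positive charge, and the two charged atoms stay directly bonded. The carbon skeleton is the same on both sides.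

What do we want to know? How high is the saddle point for moving a hydrogen between two neighbouring atoms, and how much energy does the charge-separated product cost? And then your question: what do other levels give for the same step?

A word on how the energies are stated: barriers are counted from the minimum at the reactant end of the path; unless something else is named they are given in electronic energy, in the gas phase, at B3LYP-D3(BJ)/def2-SVP. The saddle point and the minima on both sides of it were optimised at that level, and every other level is a single point on those geometries.

For the climb, the calculation finds a barrier in electronic energy above the minimum at the reactant end of the path at B3LYP-D3(BJ)/def2-SVP in the gas phase that comes to 78.6 kcal/mol. The product end of the path brings a reaction energy in electronic energy between the minima at the two ends of the path at B3LYP-D3(BJ)/def2-SVP in the gas phase that comes to 45.0 kcal/mol.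

Now we turn to the second level. The same step then has a barrier in electronic energy above the minimum at the reactant end of the path at B3LYP/def2-SVP//B3LYP-D3(BJ)/def2-SVP in the gas phase that comes to 77.9 kcal/mol, and beside it stands a reaction energy in electronic energy between the minima at the two ends of the path at B3LYP/def2-SVP//B3LYP-D3(BJ)/def2-SVP in the gas phase that comes to 44.7 kcal/mol. Setting the two side by side, at B3LYP-D3(BJ)/def2-SVP, in electronic energy, the D3(BJ) dispersion term moves the barrier, counted from the minimum at the reactant end of the path, by 0.7 kcal/mol, which counts as about the same.

Next comes the third level. Here the hydrogen shift shows a barrier in electronic energy above the minimum at the reactant end of the path at M06-2X/def2-TZVP//B3LYP-D3(BJ)/def2-SVP in the gas phase that comes to 81.7 kcal/mol, and the product end has a reaction energy in electronic energy between the minima at the two ends of the path at M06-2X/def2-TZVP//B3LYP-D3(BJ)/def2-SVP in the gas phase that comes to 47.7 kcal/mol. For the difference you asked about, set against B3LYP-D3(BJ)/def2-SVP, M06-2X/def2-TZVP//B3LYP-D3(BJ)/def2-SVP raises the barrier, counted from the minimum at the reactant end of the path, by 3.1 kcal/mol, both in electronic energy in the gas phase.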